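In `C=C/[CH:8]=[N+:3](/C)[O-:5]` the carbon C8 carries a vinyl group, and N3 carries a methyl group and O5. In `O=[N+]([O-])/[CH:9]=[CH:4]/C(F)(F)F` C9 carries the nitro group and C4 carries the trifluoromethyl group. The whole step is drawn as `C=C/[CH:8]=[N+:3](/C)[O-:5].O=[N+]([O-])/[CH:9]=[CH:4]/C(F)(F)F>>C=C[C@H:8]1[N:3](C)[O:5][C@@H:9]([N+](=O)[O-])[C@@H:4]1C(F)(F)F`.

The step drawn here, read from left to right, is a 1,3-dipolar cycloaddition of a nitrone to an alkene.

Which bonds change in the drawing? The C8-C4 and O5-C9 bonds form, and a five-membered ring of C8, N3, O5, C9 and C4 closes. C8-N3 drops to a single bond, and C4-C9 drops to a single bond.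

How high should the barrier be, judging by the structures alone? The forecaster reasoned that the nitro and trifluoromethyl groups would leave the alkene strongly electron-poor and that the nitrone would act as a good nucleophilic dipole. It expected this electronic match to lower the barrier. It expected the vinyl and trifluoromethyl groups to raise the cost of approach.

How much energy should the step release? The forecaster reasoned that forming two sigma bonds in a five-membered ring should release energy clearly, and that the conjugation given up should temper that gain.

What does the calculation say about the barrier? Unless something else is named, an energy here is an electronic energy at ωB97M-V/def2-TZVP on geometries from B3LYP-D3(BJ)/def2-SVP in the gas phase and a barrier is counted from the separated molecules. The calculation finds a 5.7 kcal/mol barrier at ωB97M-V/def2-TZVP//B3LYP-D3(BJ)/def2-SVP in the gas phase, in electronic energy, above the separated molecules. The blind forecast of 12.0 kcal/mol for the barrier in electronic energy above the separated molecules at ωB97M-V/def2-TZVP//B3LYP-D3(BJ)/def2-SVP in the gas phase came out 6.3 kcal/mol too high.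

That figure belongs to the bare electronic energy. What do the other kinds of energy make of the same saddle point? With zero-point energy included, the figure is a 7.1 kcal/mol barrier at ωB97M-V/def2-TZVP//B3LYP-D3(BJ)/def2-SVP in the gas phase, in electronic energy with zero-point energy, above the separated molecules. Enthalpy comes next, with a 6.4 kcal/mol barrier at ωB97M-V/def2-TZVP//B3LYP-D3(BJ)/def2-SVP in the gas phase, in enthalpy, above the separated molecules. Free energy brings a 21.0 kcal/mol barrier at ωB97M-V/def2-TZVP//B3LYP-D3(BJ)/def2-SVP in the gas phase, in free energy (harmonic, 1 atm), above the separated molecules. At B3LYP-D3(BJ)/def2-SVP in the gas phase, free energy (harmonic, 1 atm) in place of electronic energy raises the barrier, counted from the separated molecules, by 15.3 kcal/mol.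

What of the soft vibrations? The treatment of low modes after Grimme gives each vibration an entropy between that of a harmonic oscillator and that of a free rotor, closer to the rotor the softer the vibration, while zero-point energy and enthalpy stay harmonic. This treatment brings a 21.6 kcal/mol barrier at ωB97M-V/def2-TZVP//B3LYP-D3(BJ)/def2-SVP in the gas phase, in free energy (low modes after Grimme, 1 atm), above the separated molecules.

And the standard state? The two free energies then read a 19.1 kcal/mol barrier at ωB97M-V/def2-TZVP//B3LYP-D3(BJ)/def2-SVP in the gas phase, in free energy (harmonic, 1 M), above the separated molecules and a 19.7 kcal/mol barrier at ωB97M-V/def2-TZVP//B3LYP-D3(BJ)/def2-SVP in the gas phase, in free energy (low modes after Grimme, 1 M), above the separated molecules.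

Where does the step lead? The path closes with a -22.7 kcal/mol reaction energy at ωB97M-V/def2-TZVP//B3LYP-D3(BJ)/def2-SVP in the gas phase, in electronic energy, between the minima at the two ends of the path. The geometry method gives a -13.5 kcal/mol reaction energy at B3LYP-D3(BJ)/def2-SVP in the gas phase, in electronic energy, between the minima at the two ends of the path. The separate molecules show a -38.7 kcal/mol reaction energy at ωB97M-V/def2-TZVP//B3LYP-D3(BJ)/def2-SVP in the gas phase, in electronic energy, between the separate, relaxed molecules of the two sides. The blind forecast of -24.0 kcal/mol for the reaction energy in electronic energy between the separate, relaxed molecules of the two sides at ωB97M-V/def2-TZVP//B3LYP-D3(BJ)/def2-SVP in the gas phase came out 14.7 kcal/mol too high.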